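Question: in the step `C[C:7]#[N+:5][O-:3].CC[C:4](C)=[S:1]>>CC[C@@:4]1(C)[O:3][N:5]=[C:7](C)[S:1]1`, which bonds are new on the product side, which bonds change, and what stands at the reacting atoms? On the left, C7 of the nitrile oxide carries a methyl group and is triply bonded to N5, which bears the positive formal charge and holds O3, the atom with the negative formal charge. C4 of the thiocarbonyl partner carries a methyl group and an ethyl group and is double-bonded to S1. The step drawn here, read from left to right, is a 1,3-dipolar cycloaddition of a nitrile oxide to a thiocarbonyl group. The product on the right, `CC[C@@:4]1(C)[O:3][N:5]=[C:7](C)[S:1]1`, is one molecule with a five-membered ring of C4, O3, N5, C7 and S1. C7-S1 is a new bond, and O3-C4 is a new bond. C7-N5 drops to a double bond, and S1-C4 drops to a single bond. In the product, C4 is a stereocentre, drawn as one configuration, and the formal charges of N5 and O3 are gone. One set of geometries, optimised at B3LYP-D3(BJ)/def2-SVP, serves both levels; each reaction energy is taken between the separate, relaxed molecules of the two sides; all energies are electronic energies in the gas phase. This step's reaction energy is -42.1 kcal/mol at B3LYP-D3(BJ)/def2-SVP and -48.5 kcal/mol at ωB97M-V/def2-TZVP: a shift of -6.4 kcal/mol. Among the 71 steps counted for this class, the same change of level shifts the reaction energy by -7.5 kcal/mol in the median, by -9.4 kcal/mol to -6.5 kcal/mol in eight of ten; this step is among those counted and lies over that span. As to a further step of the class, the reaction energy at ωB97M-V/def2-TZVP is estimated as the one at B3LYP-D3(BJ)/def2-SVP less 7.5 kcal/mol, usually to within 1.9 kcal/mol, that span's farthest reach from its median; it is the shift's spread that the margin measures: how near either level comes to the true value is another matter. On this step: -42.1 kcal/mol less 7.5 kcal/mol gives -49.6 kcal/mol, where ωB97M-V/def2-TZVP gives -48.5 kcal/mol; the difference, 1.1 kcal/mol, is inside the margin; since the margin is the span's longer side, a step beyond the end nearer the median can still lie inside it.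

How often such an estimate holds was counted on some computed cases of the class; for further cases it may hold less often.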